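Let us stand at the reactant end of the path, where every bond is still the one that is drawn. The molecule is `C=C[N:7](N)[O:3][CH:5]=C`. Look at what hangs on the nitrogen N7: a vinyl group, an amino group and the oxygen O3. The oxygen in turn carries a second vinyl group, through the carbon C5. What does the product look like? It is `C=C[N+:7](N)([O-:3])[CH:5]=C`. Now N7 holds four substituents and a formal positive charge, O3 is bonded to N7 alone and has a formal negative charge, and both vinyl groups stand on nitrogen.

Which bonds must change, then? There are two of them. N7-C5 forms. C5-O3 breaks. The bond between N7 and O3 is drawn on both sides of the arrow, so the three reacting atoms N7, O3 and C5 make up a ring of three atoms at the transition state, and C5 passes from one neighbour to the other across it.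

That leaves you with several open questions. Where on the path does the transition state lie? How far has each of the two bonds come when the molecule gets there? How high is the climb?

Two conventions are needed as we set off. For the bonds, bond orders are Wiberg bond orders in the IAO basis. For the heights, energies are given in electronic energy at B3LYP-D3(BJ)/def2-SVP in the gas phase, unless something else is named, and a barrier is counted from the minimum at the reactant end of the path.

Now walk along the path with your eye on C5 and its two partners. Where do these atoms stand near the start of the stretch? The calculation gives a clear reading: at 2% of the stretch of the path in which the bonds change the electronic energy at B3LYP-D3(BJ)/def2-SVP in the gas phase is 11.9 kcal/mol above the minimum at the reactant end of the path, with N7-C5 at 2.11 Å (bond order 0.05), C5-O3 at 1.39 Å (0.98).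

What is there to watch from here on? Keep to the same two distances and the same two bond orders, and ask where each bond passes the midpoint of its change. For the new bond, the calculation finds that N7-C5 reaches half of its change at 56% of the stretch of the path in which the bonds change. For the old one, C5-O3 reaches half of its change at 69% of that stretch.

And the top of the path? According to the calculation, the transition state lies at 73% of that stretch. How is that position to be called? Judged by how far the bond changes have come, the transition state is late. Do the two bonds stand level there? The calculation says that at the transition state, C5-O3 is less advanced than N7-C5. As for the form of the whole profile, the path has a single stage.

Look once again at the three-membered ring, this time close to the top, and read off what holds C5 on each side. The calculation finds that at 75% of the stretch of the path in which the bonds change the electronic energy at B3LYP-D3(BJ)/def2-SVP in the gas phase is 53.2 kcal/mol above the minimum at the reactant end of the path, with N7-C5 at 1.54 Å (bond order 0.73), C5-O3 at 1.70 Å (0.47).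

So how high is the climb? For the path itself the calculation gives a 53.3 kcal/mol barrier in electronic energy above the minimum at the reactant end of the path at B3LYP-D3(BJ)/def2-SVP in the gas phase. On the same geometries, the second level gives a 50.3 kcal/mol barrier in electronic energy above the minimum at the reactant end of the path at ωB97M-V/def2-TZVP//B3LYP-D3(BJ)/def2-SVP in the gas phase.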